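The forecaster could see the structures and the bonds that change, and it could see no number from the calculation. I start from the same place. Here is the step as drawn: `O=C1CC[N+:7](=[CH2:3])[N-:5]1.C/[CH:2]=[CH:1]\[N+](=O)[O-]>>C[C@@H:2]1[CH2:3][N:7]2CCC(=O)[N:5]2[C@@H:1]1[N+](=O)[O-]`. As drawn, from left to right, this step is a 1,3-dipolar cycloaddition of an azomethine imine to an alkene. Partner A is `[CH2:3]=[N+:7]1CCC(=O)[N-:5]1`, which bears C3, N5 and N7, and partner B is `C/[CH:2]=[CH:1]\[N+](=O)[O-]`, which bears C1 and C2.

Let me read the drawing. Partner A holds a five-membered ring with a carbonyl group in it. N7 and N5 are bonded to each other in that ring. N7 carries the formal positive charge and a double bond to the methylene carbon C3. N5 carries the formal negative charge and is bonded to the carbonyl carbon. Partner B is a short chain. C2 bears the methyl group, C1 bears the nitro group, and a double bond joins them. Two bonds must form: C3-C2 and N5-C1. C3-N7 and C2-C1 each drop to a single bond.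

Now the forecaster's reasoning. The forecaster mistakenly reasoned that the nitro group would make C1 the electrophilic end of the alkene, when that end is really the far carbon, C2. It reasoned that N5 should be the nucleophilic end of the dipole and should reach C1 first. The forecaster argued that C3 would be stabilised by delocalisation onto the amide carbonyl, so C3-C2 should lag, but that premise is probably mistaken, as the carbonyl mainly stabilises the negative charge on N5. The forecaster concluded that N5-C1 should be the shorter of the two forming bonds at the saddle point and that C3-C2 should be the longer. It reasoned that a stabilised cyclic dipole conjugated with the amide should give an early transition state, but this runs the usual rule backwards, as stabilising a reactant tends to make the transition state later. The forecaster expected both forming bonds to be still long there. The forecaster guessed a barrier height from the charge-separated dipole and the strongly polarised alkene.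

I turn to the calculation. Is there a saddle point to talk about? The calculation locates one with a single imaginary frequency of 433i cm-1. The path has a single stage.

What do the two forming bonds look like there? I take the carbon-carbon contact now. The optimised structure has a C3-C2 distance of 2.01 Å at the transition state. The forecast of 2.40 Å for C3-C2 came out 0.39 Å too long. Next I measure the contact between nitrogen and carbon. Here the structure has an N5-C1 distance of 2.42 Å. The forecast of 2.10 Å for N5-C1 came out 0.32 Å too short. I take the finished bonds for scale: a C3-C2 distance of 1.54 Å at the product end of the path and an N5-C1 distance of 1.41 Å.

Next I need a measure of bonding. Charges are IAO charges and bond orders are Wiberg bond orders in the IAO basis, at B3LYP-D3(BJ)/def2-SVP. The saddle point carries a C3-C2 bond order of 0.50 at the transition state and an N5-C1 bond order of 0.22. How far have the two forming bonds come? C3-C2 has made 50% of its change in bond order, and N5-C1 has made 21% of its change in bond order. On average the two forming bonds stand at 35% of their change in bond order. The blind forecast that the transition state would be early holds: the saddle point is early.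

Then the sequence of the two bonds. Along the path N5-C1 lags behind C3-C2, with a synchronicity of 0.59 at the transition state. Then the two old double bonds. The same point has a C3-N7 bond order of 1.29 at the transition state and a C2-C1 bond order of 1.39.

What does the motion across the saddle point do? C3-C2 makes up 92% of the stretching of the two forming bonds in the imaginary mode, and N5-C1 makes up 8% of the stretching of the two forming bonds in the imaginary mode. Does charge pass between the partners? Partner A has given up 0.18 e of charge at the transition state, and partner B has taken up 0.18 e of charge at the transition state.

Only now do I need energies. What follows is electronic energy at ωB97M-V/def2-TZVP on geometries from B3LYP-D3(BJ)/def2-SVP in the gas phase, with each barrier counted from the separated molecules, wherever nothing else is named. Bending each partner into its saddle-point shape has a price. The electronic distortion energy of partner A at B3LYP-D3(BJ)/def2-SVP in the gas phase, 12.8 kcal/mol, and that of partner B, 13.3 kcal/mol, are about the same. Against this price stands an electronic interaction energy of -25.0 kcal/mol between the two distorted partners at the transition state at B3LYP-D3(BJ)/def2-SVP in the gas phase. The step as drawn carries a reaction energy of -49.1 kcal/mol in electronic energy between the separate, relaxed molecules of the two sides at ωB97M-V/def2-TZVP//B3LYP-D3(BJ)/def2-SVP in the gas phase.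

Last comes the height of the barrier. One set of structures, the saddle point and the minima on both sides as optimised at B3LYP-D3(BJ)/def2-SVP, gives a barrier in electronic energy above the separated molecules in the gas phase of 10.8 kcal/mol at B3LYP/6-31G(d), 3.5 kcal/mol at ωB97X-D/def2-SVP, 9.3 kcal/mol at ωB97X-D/def2-TZVP and 8.0 kcal/mol at ωB97M-V/def2-TZVP. The blind forecast of 13.0 kcal/mol for the barrier in electronic energy above the separated molecules at ωB97M-V/def2-TZVP//B3LYP-D3(BJ)/def2-SVP in the gas phase came out 5.0 kcal/mol too high.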